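For `C/[N:6]=[C:2](\O)[C:7](N)=[C:5](C)C>>C[N:6]1[C:5](C)(C)[C:7](N)=[C:2]1O`, the one bond to make is C5-N6. C7-C5 drops to a single bond, C2-N6 drops to a single bond and C2-C7 rises to a double bond; no bond breaks outright.

Reading the drawing: the open chain has a methyl group on N6, a hydroxyl group on C2, an amino group on C7 and two methyl groups on C5. N6 and C5 are the two ends of the chain N6, C2, C7, C5, so joining them closes a ring. The product is a four-membered ring of N6, C5, C7 and C2. At the saddle point the reacting atoms form a ring of four atoms.

The saddle point and the minima on both sides were optimised at B3LYP-D3(BJ)/def2-SVP in the gas phase. The other two levels, B3LYP/def2-SVP and ωB97M-V/def2-TZVP, are single points on those geometries. What I want to pin down: how high is the barrier for this ring closure, how far does that number differ from level to level, and what is the reaction energy at each level?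

Convention for these notes: energies are given in electronic energy at B3LYP-D3(BJ)/def2-SVP in the gas phase, unless something else is named, and a barrier is counted from the minimum at the reactant end of the path.

Shifts come ahead of the barriers. Start with the dispersion term. In the calculation, at B3LYP-D3(BJ)/def2-SVP, in electronic energy, the D3(BJ) dispersion term moves the barrier, counted from the minimum at the reactant end of the path, by 0.6 kcal/mol, which counts as about the same. Next is ωB97M-V/def2-TZVP, another functional and another basis set. By the calculation, going from B3LYP-D3(BJ)/def2-SVP to ωB97M-V/def2-TZVP//B3LYP-D3(BJ)/def2-SVP, in electronic energy in the gas phase, lowers the barrier, counted from the minimum at the reactant end of the path, by 1.1 kcal/mol.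

Now the barriers themselves, as the calculation has them. With the saddle point and the minima on both sides kept as optimised at B3LYP-D3(BJ)/def2-SVP, the barrier in electronic energy above the minimum at the reactant end of the path in the gas phase comes to 51.3 kcal/mol at B3LYP-D3(BJ)/def2-SVP, 51.9 kcal/mol at B3LYP/def2-SVP and 50.3 kcal/mol at ωB97M-V/def2-TZVP.

Now the reaction energies for the ring closure, in the same order of levels. The calculation gives a reaction energy of 28.1 kcal/mol in electronic energy between the minima at the two ends of the path at B3LYP-D3(BJ)/def2-SVP in the gas phase. Beside it stands a reaction energy of 28.7 kcal/mol in electronic energy between the minima at the two ends of the path at B3LYP/def2-SVP//B3LYP-D3(BJ)/def2-SVP in the gas phase. The third value is a reaction energy of 24.6 kcal/mol in electronic energy between the minima at the two ends of the path at ωB97M-V/def2-TZVP//B3LYP-D3(BJ)/def2-SVP in the gas phase.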